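Two bonds have to be made and two multiple bonds reduced in order in the reaction `COCc1ccc([C:7]#[N+:5][S-:2])cc1.C[CH:4]=[CH2:6]>>COCc1ccc([C:7]2=[N:5][S:2][CH2:6][C@@H:4]2C)cc1`: C7-C4 and S2-C6 form, C7-N5 drops to a double bond, and C4-C6 drops to a single bond. Every pair of atoms bonded in the reactants stays bonded in the product. One reactant, `COCc1ccc([C:7]#[N+:5][S-:2])cc1`, is a nitrile sulfide: an aryl group on C7, a triple bond from C7 to N5, and a terminal sulfur S2 on the nitrogen, with the formal positive charge on N5 and the formal negative charge on S2. The two ends of this chain, C7 and S2, are the atoms that take up new bonds. The other reactant, `[CH2:6]=[CH:4]C`, is propene, and it offers two alkene carbons: C4, which bears the methyl group, and the terminal methylene carbon C6. The product `COCc1ccc([C:7]2=[N:5][S:2][CH2:6][C@@H:4]2C)cc1` holds a five-membered ring of three carbons, one nitrogen and one sulfur. The orientation can be read off the drawing: the aryl-bearing carbon C7 joins C4 and the sulfur S2 joins the methylene carbon C6, so the methyl group stands on the ring carbon next to C7. C4 then carries four different groups, hydrogen, methyl, C6 and C7, and it is drawn as a stereocentre. The formal charges are gone in the product: N5 is doubly bonded to C7 and singly bonded to S2, and S2 has two single bonds, one to N5 and one to C6. C7 has two neighbours in the nitrile sulfide and three in the product. How high is the barrier to this ring closure?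

Energies are electronic, at B3LYP-D3(BJ)/def2-SVP; the barrier is counted from the complex of the two partners; each number in a solvent rests on single points at the gas-phase geometries and is set against the gas phase; 0.5 kcal/mol or less counts as about the same. For this cycloaddition the calculation finds a barrier of 13.5 kcal/mol in the gas phase. Acetonitrile raises the barrier by 1.2 kcal/mol in the conductor-like model and raises it by 1.2 kcal/mol in SMD. The methyl group on C4 takes part in no bond change. Toluene raises the barrier by 0.6 kcal/mol in the conductor-like model and raises it by 0.9 kcal/mol in SMD. The methoxymethyl group stands para to C7 on the benzene ring and keeps all its bonds. Of the two solvents in the conductor-like model, acetonitrile gives the higher barrier, by 0.6 kcal/mol. By charge is meant the IAO charge. The labelled atoms are the carbon C7, the nitrogen N5 and the sulfur S2 of the nitrile sulfide and the alkene carbons C4 and C6 of propene; at them C7-C4 and S2-C6 form, C7-N5 drops to a double bond and C4-C6 drops to a single bond. At the transition state the labelled atoms bear about as much charge, signs aside, as at the reactant end of the path. Take 100 steps computed alike whose labelled atoms bear about as much charge, signs aside, at the transition state: acetonitrile in the conductor-like model lowers the barrier in 46 of them, leaves it about the same in 36 and raises it in 18; this step is among the 18 with the higher barrier; in SMD acetonitrile raises this step's barrier.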